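On the left of `CC/[N:9]=[CH:8]/[CH:6]=[CH:7]\[O:3][Si:5](C)(C)C>>CC[N:9](/[CH:8]=[CH:6]\[CH:7]=[O:3])[Si:5](C)(C)C`, a trimethylsilyl group sits on O3 and an ethyl group sits on N9. As drawn, from left to right, this step is a 1,5-shift of a silyl group from oxygen to nitrogen.

The left-hand molecule is an open chain, and its two reacting ends are O3 and N9, with C7, C6 and C8 between them. O3 is bonded to Si5 and to C7. Besides O3, Si5 carries three methyl groups. C7 bears one hydrogen and is double-bonded to C6, which also bears one hydrogen. A single bond joins C6 to C8. C8 bears one hydrogen and is double-bonded to N9. N9 has two bonded neighbours as drawn: C8 and the carbon of the ethyl group. Read from the oxygen end, this molecule is a silyl enol ether whose carbon chain ends in an imine.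

One bond to silicon breaks and one forms. The O3-Si5 bond breaks, and the N9-Si5 bond forms. Along the chain, the drawn double and single bonds trade places. C7-O3 rises to a double bond, and C6-C7 drops to a single bond. C8-C6 rises to a double bond, and N9-C8 drops to a single bond. Neither side carries a formal charge. Every hydrogen stays on its carbon, the ethyl group stays on N9, and the three methyl groups stay on Si5.

New on the right is an aldehyde at C7, with O3 as its carbonyl oxygen. N9 now bears three single bonds: to the ethyl group, to C8 and to Si5.

Counted from the reactant at its lowest located minimum; in this class one molecule passes through the saddle point; all at B3LYP-D3(BJ)/def2-SVP in the gas phase, the geometries and harmonic frequencies too. Added here is the change in zero-point energy, the energy that a molecule's vibrations keep even at absolute zero. This reaction's barrier: 9.4 kcal/mol in electronic energy, 10.6 kcal/mol with zero-point energy; the correction is +1.2 kcal/mol. Four in five of 46 counted reactions of the class show a correction from +0.3 kcal/mol to +0.9 kcal/mol, median +0.5 kcal/mol. Adding 0.5 kcal/mol to the electronic barrier of each of these reactions gave the one with zero-point energy to within 0.4 kcal/mol in at least four cases in five: the margin to keep. Here: 9.9 kcal/mol by the sum, 10.6 kcal/mol by the calculation: 0.7 kcal/mol apart, outside the margin.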